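`C[c:7]1[n:9][n:1][cH:2][n:10][n:5]1.COC(=O)[CH:6]=[CH2:11]>>COC(=O)[C@@H:6]1[C@:7]2(C)[N:9]=[N:1][C@@H:2]([N:10]=[N:5]2)[CH2:11]1`

`C[c:7]1[n:9][n:1][cH:2][n:10][n:5]1.FC(F)(F)[CH:6]=[CH2:11]>>C[C@@:7]12[N:9]=[N:1][C@@H:2]([N:10]=[N:5]1)[CH2:11][C@@H:6]2C(F)(F)F`

The pair shown is made of two reactions of a single class: each time, from left to right as drawn, a Diels-Alder reaction of an azine with an alkene or allene.

The methoxycarbonyl member and the trifluoromethyl member have the same azine on the left-hand side: a six-membered ring of the four nitrogen atoms N1, N5, N9 and N10 and the two carbon atoms C2 and C7, with a methyl group on C7 and a hydrogen on C2. Beside it stands an alkene with the double bond C6-C11, in which C11 is a methylene end and C6 carries the group that varies. The right-hand side of each reaction is one bicyclic molecule. Two bonds are new there: C7-C6 forms and C2-C11 forms, so C2 and C7 are bridged by two links of two nitrogen atoms and one link of two carbon atoms. C6-C11 drops to a single bond. N5-N10 and N9-N1 are double bonds on this side, and C7-N5, C7-N9, N1-C2 and N10-C2 are single bonds. Every pair of atoms bonded on the left-hand side stays bonded on the right-hand side. The changed group is the methoxycarbonyl group in the one member and the trifluoromethyl group in the other. It sits on C6 on both sides, an atom whose bonds change: an alkene carbon on the left, and on the right a ring carbon bonded to C7 and C11.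

What is compared throughout is the electronic reaction energy in the gas phase; one definition serves both members: right-hand side less left-hand side, taken between the separate, relaxed molecules of the two sides; the same structures, those optimised at B3LYP-D3(BJ)/def2-SVP, are used at both levels; reaction energies are ranked with their signs, the more negative being the lower, and not ranked at 1.0 kcal/mol or less apart.

The reaction energies at B3LYP-D3(BJ)/def2-SVP are -21.0 kcal/mol (the methoxycarbonyl member) and -22.8 kcal/mol (the trifluoromethyl member); the trifluoromethyl member's reaction energy is the lower of the two, by 1.8 kcal/mol.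

The methoxycarbonyl member has a reaction energy of -15.0 kcal/mol at B3LYP-D3(BJ)/def2-TZVP, the trifluoromethyl member one of -15.9 kcal/mol; the two differ by 0.9 kcal/mol: too close to call.

On paper, the trifluoromethyl member's reaction forwards and the methoxycarbonyl member's backwards add up to an exchange, whose energy is the trifluoromethyl member's reaction energy less the methoxycarbonyl member's.

The methoxycarbonyl member's reaction energy shifts by +6.0 kcal/mol between B3LYP-D3(BJ)/def2-SVP and B3LYP-D3(BJ)/def2-TZVP; the trifluoromethyl member's shifts by +6.9 kcal/mol; the difference reads -1.8 kcal/mol at B3LYP-D3(BJ)/def2-SVP and -0.9 kcal/mol at B3LYP-D3(BJ)/def2-TZVP and so changes by 0.9 kcal/mol.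

The count for this class covers 319 pairs built from 277 reactions: one reaction energy shifts by 5.9 kcal/mol and a pair's difference by 0.6 kcal/mol (median sizes); in eight pairs out of ten the difference changes by 1.2 kcal/mol at most; a lower member is named at B3LYP-D3(BJ)/def2-SVP in 233 pairs; at B3LYP-D3(BJ)/def2-TZVP that member stays lower in 206, gives way in none, and the call is too close in 27; this pair was itself counted for the class.

Looking ahead to the next pair of this class, take the difference at B3LYP-D3(BJ)/def2-TZVP to be its value at B3LYP-D3(BJ)/def2-SVP: within 1.2 kcal/mol of that value eight times out of ten; the ranking is kept in 206 of 233 ranked pairs; for a single reaction energy the median shift is 5.9 kcal/mol: at least twice a difference's 0.6 kcal/mol; the counts compare one setting with the other and give no verdict on either level.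

Carried over unchanged, this pair's difference would be off by 0.9 kcal/mol, within the 1.2 kcal/mol allowed; the trifluoromethyl member lies lower at B3LYP-D3(BJ)/def2-SVP, while at B3LYP-D3(BJ)/def2-TZVP no lower member can be named.

How often such an estimate holds was counted on some computed cases of the class; for further cases it may hold less often.

With the geometries unchanged, a better level, ωB97M-V/def2-TZVP, gives reaction energies of -23.9 kcal/mol for the methoxycarbonyl member and -25.1 kcal/mol for the trifluoromethyl member.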